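Bonds to make and break, read off the drawing: `O=C(C(F)(F)F)/[CH:5]=[CH:8]/[CH:4]=[CH:6]\[CH:10]=[C:9]=[O:2]>>O=C(C(F)(F)F)[C@H:5]1[C:9](=[O:2])[CH:10]=[CH:6][CH:4]=[CH:8]1`. The step drawn here, read from left to right, is a six-electron ring closure of a dienylketene to a cyclohexa-2,4-dienone. C9-C5 forms and closes the ring, and no bond is drawn breaking. On the left stands an open chain running C9, C10, C6, C4, C8, C5. C9 is the ketene carbon: it carries no hydrogen and is double-bonded to O2 and to C10. C10, C6, C4 and C8 each carry one hydrogen. C5, at the other end of the chain, carries one hydrogen and a carbonyl group that bears the trifluoromethyl group. The double bond C6-C4 is drawn cis, with C10 and C8 on one side, and the double bond C8-C5 is drawn trans. Along the chain, C9-C10 drops to a single bond, C10-C6 rises to a double bond, C6-C4 drops to a single bond, C4-C8 rises to a double bond, and C8-C5 drops to a single bond. On the right stands a six-membered carbon ring, with C9 as its ketone carbon carrying O2. Its neighbour C5 is the one saturated ring carbon, and it is a stereocentre, drawn as a single configuration. The structures are the gas-phase ones throughout, and a solvent model is laid on them in single-point calculations; barriers are told in electronic energy, at B3LYP-D3(BJ)/def2-SVP; every barrier is taken from the minimum at the reactant end of the path. The barrier of this step is 6.0 kcal/mol in the gas phase, 5.9 kcal/mol in a conductor-like polarizable continuum model of toluene, and the shift is -0.1 kcal/mol. Looking at all 67 counted steps of this class, eight of ten shifts lie from -0.3 kcal/mol to -0.1 kcal/mol, around a median of -0.2 kcal/mol; this step is one of the counted; it lies at the upper edge of that span. For a further step that belongs to this class, to get the barrier in the conductor-like model of toluene, take 0.2 kcal/mol off the one in the gas phase, plus or minus 0.1 kcal/mol, the farthest that the span runs from its median; that margin is on the change of medium alone. With this step's own numbers the rule reads 6.0 kcal/mol less 0.2 kcal/mol, or 5.8 kcal/mol; the calculation in the conductor-like model of toluene gives 5.9 kcal/mol, a distance of 0.1 kcal/mol, inside the margin; the barrier in the gas phase, left as it is, lies just as far from the value computed in the conductor-like model of toluene, 0.1 kcal/mol.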